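Let us stand at the reactant end of the path, where every bond is as drawn on the left of the board: `CS[C:2](=[S:4])[O:5][c:8]1cccc(C2CC2)c1>>CS[C:2]([S:4][c:8]1cccc(C2CC2)c1)=[O:5]`. Read the left side atom by atom. C2 is the central carbon, and it carries three partners: a sulfur that bears a methyl group, S4 through a double bond, and O5 through a single bond. O5 goes on to C8, a carbon of a benzene ring. That ring has a cyclopropyl group meta to C8, and the cyclopropyl group is a three-membered ring of carbons.

Now the right side. The sulfur with its methyl group remains on C2, and the benzene ring keeps its cyclopropyl group, but C8 is now bonded to S4, and O5 is the atom joined to C2 by the double bond. So the drawing asks for two changes at C8: C8-S4 forms and C8-O5 breaks. Around them, C2-S4 drops to a single bond and O5-C2 rises to a double bond. S4, C2 and O5 stay joined in a chain on both sides, and the aryl group travels from one end of that chain to the other.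

The step drawn here, read from left to right, is a 1,3 shift of an aryl group from oxygen to sulfur in O-aryl thiono compounds.

We fix our conventions on the board: energies are given in electronic energy at B3LYP-D3(BJ)/def2-SVP in the gas phase and a barrier is counted from the minimum at the reactant end of the path, unless something else is named. Likewise, by bond order is meant the Wiberg bond order in the IAO basis, by charge the IAO charge.

Now we walk along the path with our eyes on C8, S4 and O5. 25% of the way along the stretch of the path in which the bonds change, the electronic energy at B3LYP-D3(BJ)/def2-SVP in the gas phase lies 32.0 kcal/mol above the minimum at the reactant end of the path; C8-S4 measures 2.46 Å (bond order 0.21), C8-O5 measures 1.66 Å (0.72).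

Where does the transition state lie? The transition state lies at 47% of the stretch of the path in which the bonds change.

How much energy does the step need to reach it? The calculation gives a barrier of 40.5 kcal/mol at B3LYP-D3(BJ)/def2-SVP in the gas phase, in electronic energy, above the minimum at the reactant end of the path, and beside it stands a barrier of 41.9 kcal/mol at ωB97M-V/def2-TZVP//B3LYP-D3(BJ)/def2-SVP in the gas phase, in electronic energy, above the minimum at the reactant end of the path.

Does this transition state count as early, central or late? Early or late is judged here by the bond orders: on average the two forming and breaking bonds have come 53% of their way at the transition state (early under 40%, late over 60%), which makes it central; the place on the way, in per cent of the stretch, is a second measure. The path has a single stage.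

We return to C8, S4 and O5 on the stretch beyond the transition state. 74% of the way along the stretch of the path in which the bonds change, the electronic energy at B3LYP-D3(BJ)/def2-SVP in the gas phase lies 29.2 kcal/mol above the minimum at the reactant end of the path; C8-S4 measures 2.15 Å (bond order 0.83), C8-O5 measures 2.12 Å (0.11).

The point at 74% of that stretch is not the path's end: its energy stands 42.4 kcal/mol above the minimum at the product end of the path. The step has a reaction energy of -13.2 kcal/mol at B3LYP-D3(BJ)/def2-SVP in the gas phase, in electronic energy, between the minima at the two ends of the path.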